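`Cl[Si:4]Cl.C[SiH:1](C)C`

Let us start with what stands on the board. Si4 carries two chlorine atoms and nothing else. Si1 carries three methyl groups and H1. The reaction as drawn is `Cl[Si:4]Cl.C[SiH:1](C)C>>C[Si:1](C)(C)[SiH:4](Cl)Cl`. The step drawn here, read from left to right, is an insertion of a silylene into the Si-H bond of a hydrosilane. The silylene in this step bears a hetero atom on its silicon.

Reading the two sides against each other, we count three changes: Si4-Si1 forms, Si4-H1 forms and Si1-H1 breaks. In the product the former H1 is bonded to Si4, and Si1 keeps its three methyl groups.

Now, when one of us asks for the barrier of this step, what exactly is being asked? One saddle point can carry several numbers, all of them correct. Which kind of energy do we mean, counted from where, at which level and in which medium? How high is the barrier once we fix those choices, and how far does it move when we change one of them?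

We need a convention: energies are given in electronic energy at ωB97M-V/def2-TZVP//B3LYP-D3(BJ)/def2-SVP in the gas phase, unless something else is named, and a barrier is counted from the separated molecules. In the calculation, this step has a 12.9 kcal/mol barrier in electronic energy above the separated molecules at ωB97M-V/def2-TZVP//B3LYP-D3(BJ)/def2-SVP in the gas phase.

Next we keep the structures in place and change only the level. On the geometries optimised at B3LYP-D3(BJ)/def2-SVP, the saddle point's and those of the minima on both sides, the barrier in electronic energy above the separated molecules in the gas phase comes to 12.5 kcal/mol at B3LYP-D3(BJ)/def2-SVP, 19.8 kcal/mol at B3LYP/6-31G(d), 12.4 kcal/mol at B3LYP-D3(BJ)/def2-TZVP and 12.9 kcal/mol at ωB97M-V/def2-TZVP. Let us read two of these against the level that produced the geometries. In electronic energy in the gas phase, the change from B3LYP-D3(BJ)/def2-SVP to B3LYP/6-31G(d)//B3LYP-D3(BJ)/def2-SVP raises the barrier, counted from the separated molecules, by 7.3 kcal/mol. For the second comparison, in electronic energy in the gas phase, the change from B3LYP-D3(BJ)/def2-SVP to B3LYP-D3(BJ)/def2-TZVP//B3LYP-D3(BJ)/def2-SVP moves the barrier, counted from the separated molecules, by 0.1 kcal/mol, which counts as about the same.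

The medium comes last. Going from the gas phase to a conductor-like polarizable continuum model of acetonitrile at B3LYP-D3(BJ)/def2-SVP, in electronic energy, lowers the barrier, counted from the separated molecules, by 1.6 kcal/mol. With the second model of that solvent, going from the gas phase to the SMD (solvation model based on density) continuum model of acetonitrile at B3LYP-D3(BJ)/def2-SVP, in electronic energy, lowers the barrier, counted from the separated molecules, by 1.7 kcal/mol. Turning to the other solvent, going from the gas phase to a conductor-like polarizable continuum model of toluene at B3LYP-D3(BJ)/def2-SVP, in electronic energy, moves the barrier, counted from the separated molecules, by 0.8 kcal/mol, which counts as about the same. With its second model, going from the gas phase to the SMD (solvation model based on density) continuum model of toluene at B3LYP-D3(BJ)/def2-SVP, in electronic energy, moves the barrier, counted from the separated molecules, by 0.5 kcal/mol, which counts as about the same.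

Where does the step lead once the saddle point is passed? The step has a -24.6 kcal/mol reaction energy in electronic energy between the minima at the two ends of the path at B3LYP-D3(BJ)/def2-SVP in the gas phase. It also has a -26.3 kcal/mol reaction energy in electronic energy between the minima at the two ends of the path at ωB97M-V/def2-TZVP//B3LYP-D3(BJ)/def2-SVP in the gas phase.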